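Look at the reacting atoms in `CS(=O)(=O)[N:6]=[N+:7]=[N-:2].Fc1ccc([C:8]#[CH:9])cc1>>CS(=O)(=O)[n:6]1[n:7][n:2][cH:9][c:8]1-c1ccc(F)cc1` and ask what each one carries. On the left stands methanesulfonyl azide, a chain of three nitrogens: N6, N7 and N2. N6 bears the sulfonyl group, whose sulfur holds two oxygens and a methyl group. N7 is the middle atom, with the formal positive charge, and N2 is the open end, with the formal negative charge and no substituent. Beside it stands the alkyne, with the triple bond C8-C9. What sits on its two carbons? C8 bears a phenyl ring with fluorine para to the alkyne, and C9 bears a hydrogen.

As drawn, from left to right, this step is a 1,3-dipolar cycloaddition of an azide to an alkyne.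

So which bonds change? You have two new bonds to find, and both join an end of the azide chain to an alkyne carbon. N6-C8 forms between the sulfonyl-bearing nitrogen and the aryl-bearing carbon. N2-C9 forms between the open end of the chain and the hydrogen-bearing carbon. Three further bonds stay in place and change their character: N6-N7 and N7-N2, drawn double in the azide, and C8-C9, drawn triple in the alkyne, all end up as bonds of the new aromatic ring. And what is new in the product? You now have a five-membered ring of three nitrogens and two carbons. N6 carries the sulfonyl group, C8 the aryl ring and C9 its hydrogen, so the sulfonyl group and the aryl ring stand on neighbouring ring atoms.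

On geometries from B3LYP-D3(BJ)/def2-SVP throughout: electronic energies in the gas phase, with barriers from the separated molecules. From B3LYP-D3(BJ)/def2-SVP to B3LYP-D3(BJ)/def2-TZVP this step's barrier goes from 12.3 kcal/mol to 17.0 kcal/mol: by +4.7 kcal/mol. The class's own record, 134 steps computed alike: a median move of +3.7 kcal/mol, eight of ten from +3.0 kcal/mol to +4.9 kcal/mol: this step lies inside that span. What to allow for on a next step of this class computed alike: 1.2 kcal/mol around the barrier at B3LYP-D3(BJ)/def2-SVP with the class's median added, as in eight of ten or more of these steps. For this step too the sum came within the allowance: 16.0 kcal/mol, 1.0 kcal/mol from its barrier at B3LYP-D3(BJ)/def2-TZVP; taken as it is, the barrier at B3LYP-D3(BJ)/def2-SVP misses that at B3LYP-D3(BJ)/def2-TZVP by 4.7 kcal/mol; this step is one of the 134 steps counted.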